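`COC[CH:2]=[CH2:1].C[C:10](=[O:5])[O:4][OH:7]>>COC[C@H:2]1[CH2:1][O:7]1.C[C:10]([OH:5])=[O:4]`

`[CH2:1]=[CH2:2].C[C:10](=[O:5])[O:4][OH:7]>>[CH2:1]1[CH2:2][O:7]1.C[C:10]([OH:5])=[O:4]`

The two reactions drawn here belong to one class: read from left to right, each is an epoxidation of an alkene by a peracid (the Prilezhaev reaction).

One change separates the two structures: the group on C2. In the methoxymethyl member, C2 carries a methoxymethyl group; in the hydrogen member, it carries a hydrogen atom. So the changed group stands directly on a reacting atom, and no bond within the group changes.

The alkene of the methoxymethyl member is allyl methyl ether, and that of the hydrogen member is ethylene. Each has a double bond between C1 and C2. The partner in both is peracetic acid: C10 bears a methyl group, the carbonyl oxygen O5 and the oxygen O4, and O4 is joined to O7, which carries H7.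

The bond changes are alike in both members. C1-O7 and C2-O7 form, closing a three-membered ring of C1, C2 and O7, and C1-C2 drops to a single bond. O7-O4 breaks. O7-H7 also breaks, and H7-O5 forms. O4-C10 rises to a double bond, while C10-O5 drops to a single bond.

The methoxymethyl member gives a substituted epoxide and the hydrogen member gives ethylene oxide. Each also gives acetic acid, with O5 as its hydroxyl oxygen and O4 as its carbonyl oxygen.

At 1.0 kcal/mol or less a gap counts as too close to call; the numbers compared are electronic energies in the gas phase; one set of geometries, from B3LYP-D3(BJ)/def2-SVP, serves both levels; the zero of both barriers is the separated molecules.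

At B3LYP-D3(BJ)/def2-SVP the barrier is 12.0 kcal/mol for the methoxymethyl member and 16.0 kcal/mol for the hydrogen member: the two lie 4.0 kcal/mol apart, and the methoxymethyl member has the lower barrier.

At B3LYP-D3(BJ)/def2-TZVP one finds a barrier of 13.7 kcal/mol for the methoxymethyl member and of 16.5 kcal/mol for the hydrogen member; the methoxymethyl member's is the lower by 2.8 kcal/mol.

The methoxymethyl member's barrier moves by +1.7 kcal/mol from B3LYP-D3(BJ)/def2-SVP to B3LYP-D3(BJ)/def2-TZVP, the hydrogen member's by +0.5 kcal/mol; with its sign, as the hydrogen member's barrier less the methoxymethyl member's, the gap reads +4.0 kcal/mol and then +2.8 kcal/mol: a move of 1.2 kcal/mol.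

Across 551 counted pairs of 404 reactions in this class, a single barrier moves by a median of 1.8 kcal/mol, the gap of a pair by a median of 0.5 kcal/mol, signs left aside; eight of ten gaps stay within 1.0 kcal/mol; of the 390 pairs whose gap is called at B3LYP-D3(BJ)/def2-SVP, the order at B3LYP-D3(BJ)/def2-TZVP is the same in 355, the reverse in none and too close to call in 35; the count takes in this pair too.

As for a further pair of this class, what the gap is at B3LYP-D3(BJ)/def2-SVP serves as the estimate at B3LYP-D3(BJ)/def2-TZVP, and eight of ten stay within 1.0 kcal/mol of that; a barrier by itself moves by 1.8 kcal/mol in the median, at least twice as far as a gap (0.5 kcal/mol); how true either level is lies outside these numbers.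

Worked on this pair: a move of 1.2 kcal/mol, beyond the allowance of 1.0 kcal/mol; the methoxymethyl member has the lower barrier at B3LYP-D3(BJ)/def2-SVP and at B3LYP-D3(BJ)/def2-TZVP alike: the order holds.

How often such an estimate holds was counted on some computed cases of the class; for further cases it may hold less often.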